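Question: for the reaction `C=[CH:2]C.[H]/N=[CH:7]/[NH:4]O>>[H]/N=[CH:7]/[C:2](=C)C.O[NH2:4]`, how high is the barrier, how long are the two breaking bonds at the saddle point, and where between the two sides does the transition state stand?

The forecaster thought at once of an exchange squeezed into a small ring, and it expected that to be costly. As drawn, propene `C=[CH:2]C` carries H2 on C2, the carbon that also bears the methyl group and the double bond to the methylene end. In `[H]/N=[CH:7]/[NH:4]O` the carbon C7 is bonded to the imino nitrogen and to N4, and N4 bears the hydroxyl group. In the products, `[H]/N=[CH:7]/[C:2](=C)C` and `O[NH2:4]`, C2 is bonded to C7 and the former H2 to N4. C2-C7 forms, H2-N4 forms, C2-H2 breaks and N4-C7 breaks, and the reacting atoms make a ring of four atoms at the transition state.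

The forecaster reasoned that a hydrogen bridging C2 and N4 in so small a ring would meet awkward angles. It thought the vinylic bond to hydrogen strong and poorly polarised, and it expected C2 to have to keep its double bond while being attacked from the side. The forecaster judged N4 only a weak base, and it expected the methyl group and the imino nitrogen to give scant help with any partial charges. A high barrier was therefore expected. For C2-H2 the forecaster pictured a bond stretched past its normal length, with the hydrogen expected to be not yet wholly on nitrogen. For N4-C7 the forecaster assumed some double-bond character in the reactant, and it expected the bond to be long and plainly breaking at the saddle point. The forecaster argued that breaking and forming would both be advanced and neither complete, so it expected a central transition state.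

The RGD1 data set gives the saddle point and the energies: electronic energies at B3LYP-D3/TZVP in the gas phase, each side as the set optimised it, each molecule on its own. Ours, on the set's geometries, are the bond orders (Wiberg, IAO basis) and the IAO charges, at B3LYP-D3(BJ)/def2-SVP. The set assigned the saddle point to this reaction with a trained classifier, and it reports no path followed from it at a DFT level.

Geometry comes before energy. The optimised saddle point has a C2-H2 distance of 1.76 Å at the transition state. On this carbon-hydrogen separation, the forecast of 1.40 Å for C2-H2 came out 0.36 Å too short. The hydrogen's new partner stands at an H2-N4 distance of 1.09 Å. The other breaking bond shows an N4-C7 distance of 1.47 Å. The forecast of 1.82 Å for N4-C7 came out 0.35 Å too long. The new carbon-carbon contact is found at a C2-C7 distance of 2.36 Å.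

The bond orders describe the same picture: the bond order of C2-H2 at the transition state, 0.17, is smaller than that of N4-C7, 0.94, and the bond order of C2-C7 at the transition state, 0.22, is smaller than that of H2-N4, 0.68. In shares of change, C2-H2 has made 82% of its change in bond order at the transition state, and H2-N4 has made 73% of its change in bond order. For the two bonds at C7, C2-C7 has made 21% of its change in bond order, and N4-C7 has made 19% of its change in bond order.

Now the energies. The two sides are separated by a 1.2 kcal/mol reaction energy. The back reaction faces a reverse barrier of 70.3 kcal/mol above the separate products. In the forward direction the calculation finds a 71.5 kcal/mol barrier above the separate reactants. As to that height, the blind forecast of 62.0 kcal/mol for the barrier came out 9.5 kcal/mol too low.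

There remains the position of the transition state. The four forming and breaking bonds have made 49% of their change in bond order on average at the transition state. Regarding position, the blind forecast that the transition state would be central holds: this is a central transition state.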